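Start with the drawings. The 3-furyl member runs as `CC[C:1](=[O:9])/[C:2](c1ccoc1)=[C:4](/C)[O:6][C:5](C)=O>>CC/[C:1]([O:9][C:5](C)=O)=[C:2](\c1ccoc1)[C:4](C)=[O:6]`, and the ethoxy member as `CCO/[C:2]([C:1](CC)=[O:9])=[C:4](\C)[O:6][C:5](C)=O>>CCO/[C:2](=[C:1](\CC)[O:9][C:5](C)=O)[C:4](C)=[O:6]`. Both carry an acetyl group on O6, the enol oxygen at C4, and C5 is the acetyl carbon. C4 bears a methyl group and is double-bonded to C2. C2 also bears C1, a ketone carbon with an ethyl group and with O9 as its oxygen. In the step, O9-C5 forms and O6-C5 breaks. Along the chain, C1-C2 rises to a double bond, C2-C4 drops to a single bond, C4-O6 rises to a double bond and O9-C1 drops to a single bond.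

The one change is the group on C2: 3-furyl in one member, ethoxy in the other. C2 makes no bond to C5 and breaks none. It is the middle atom of the chain O9, C1, C2, C4, O6, and both of its chain bonds change order.

The forecaster pictured that chain at the transition state as an anion-like fragment with negative charge spread over both oxygens and C2. It reasoned that the barrier would depend mainly on how the group on C2 treats that fragment. The forecaster expected the ethoxy lone pair to lower the starting point by conjugation and to repel the charge at the transition state. The 3-furyl ring was thought to conjugate little in the reactant and to accept a small share of the charge. The forecaster concluded that the 3-furyl member would have the lower barrier, and it guessed a size for the gap.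

Barriers are counted from the reactant at its lowest located minimum; unless something else is named they are given in electronic energy, in the gas phase, at ωB97M-V/def2-TZVP//B3LYP-D3(BJ)/def2-SVP. On the direction, the blind forecast that the 3-furyl member would have the lower barrier holds: the barrier in electronic energy above the reactant at its lowest located minimum at ωB97M-V/def2-TZVP//B3LYP-D3(BJ)/def2-SVP in the gas phase for the ethoxy member, 16.4 kcal/mol, is higher than that for the 3-furyl member, 13.7 kcal/mol. The blind forecast of 2.0 kcal/mol for the gap by which the 3-furyl member would lie below the other, both barriers taken in electronic energy above the reactant at its lowest located minimum at ωB97M-V/def2-TZVP//B3LYP-D3(BJ)/def2-SVP in the gas phase, came out 0.7 kcal/mol too small, which counts as a hit. Going from one member to the other, the barrier in electronic energy above the reactant at its lowest located minimum at ωB97M-V/def2-TZVP//B3LYP-D3(BJ)/def2-SVP in the gas phase of the ethoxy member lies 2.7 kcal/mol above that of the 3-furyl member.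

Now the transition states. By bond order is meant the Wiberg bond order in the IAO basis, at B3LYP-D3(BJ)/def2-SVP. The two bonds at C5 come next. O9-C5 at the transition state of the 3-furyl member, 1.72 Å, and O6-C5, 1.71 Å, are about the same, and at the transition state of the 3-furyl member, O6-C5 and O9-C5 are about equally far along. Over to the ethoxy member: O9-C5 at the transition state of the ethoxy member, 1.72 Å, and O6-C5, 1.71 Å, are about the same, and O6-C5 and O9-C5 are about equally far along at the transition state of the ethoxy member. Side by side, the two members are about the same in the O9-C5 distance, the O6-C5 distance, the share of its change in bond order that O9-C5 has made and the share of its change in bond order that O6-C5 has made, all at the transition state. As for the place on the path, the transition state is central in both members.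

Where does the step end? Here the reaction energy in electronic energy between the separate, relaxed molecules of the two sides at ωB97M-V/def2-TZVP//B3LYP-D3(BJ)/def2-SVP in the gas phase for the 3-furyl member, 0.3 kcal/mol, and that for the ethoxy member, 0.6 kcal/mol, are about the same. One more look at the two barriers, at the geometry's own level: the barrier in electronic energy above the reactant at its lowest located minimum at B3LYP-D3(BJ)/def2-SVP in the gas phase for the ethoxy member, 14.0 kcal/mol, is higher than that for the 3-furyl member, 12.2 kcal/mol.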